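`[CH:8]#[N+:7][S-:9].COC(=O)[CH:2]=[CH2:6]`

A methyl ester group sits on C2 of the alkene `COC(=O)[CH:2]=[CH2:6]`, joined through its carbonyl carbon, and C2 also carries one hydrogen. C6, the other carbon of the double bond, is a methylene end with two hydrogens, and the ester group stands one atom away from it, on C2. In the nitrile sulfide `[CH:8]#[N+:7][S-:9]` the three reacting atoms form a chain that runs C8, N7, S9. C8 carries one hydrogen as its sole substituent and is joined to N7 by a triple bond. N7 bears the formal positive charge and has a single bond to S9. S9 bears the formal negative charge and is a terminal atom with no group on it. The reaction as drawn is `[CH:8]#[N+:7][S-:9].COC(=O)[CH:2]=[CH2:6]>>COC(=O)[C@H:2]1[CH:8]=[N:7][S:9][CH2:6]1`. As drawn, from left to right, this step is a 1,3-dipolar cycloaddition of a nitrile sulfide to an alkene. Two bonds form, and each joins one end of the three-atom chain to one end of the alkene. C8-C2 forms between the hydrogen-bearing carbon of the nitrile sulfide and the ester-bearing carbon of the alkene. S9-C6 forms between the sulfur and the methylene end. C8-N7 drops to a double bond, and C2-C6 drops to a single bond. N7 and S9 stay joined by a single bond. The product `COC(=O)[C@H:2]1[CH:8]=[N:7][S:9][CH2:6]1` contains a five-membered ring, and reading around it gives C2, C8, N7, S9 and C6. Three of these ring atoms come from the nitrile sulfide and two from the alkene. In the product C2 is a stereocentre as drawn: it holds the ester group, one hydrogen and its two ring neighbours, C8 and C6. C8 still carries its one hydrogen, and C6 is now a ring methylene between C2 and S9. S9 has two single bonds, one to N7 and one to C6. The ester group stands outside the ring, and its atoms keep their bonds from start to end. The formal charges on N7 and S9 are absent from the drawn product, which is a neutral molecule.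
Counted from the complex of the two partners, the energies are electronic, at B3LYP-D3(BJ)/def2-SVP in the gas phase; how far a bond has come is measured by the share made of its change in Wiberg bond order from end to end of the path. 6.7 kcal/mol up to the saddle point, -39.2 kcal/mol from end to end of the path. At the saddle point C8-C2 measures 2.29 Å (bond order 0.24) and S9-C6 measures 2.69 Å (bond order 0.30). At the saddle point the two forming bonds have come 27% of their way on the mean; its class, 410 steps computed alike, has a median of 27%, with eight of ten from 22% to 32%: this step lies inside that span. Of these steps the half with a reaction energy of -33.6 kcal/mol or under has its saddle points at a median of 26%, the other half at 29%: in this class the bonds have come less far at the saddle points of the more downhill steps; this step is of the more downhill half. The 87 classes computed alike, cut in three by their median reaction energies: in the most downhill third (-107.9 kcal/mol to -31.5 kcal/mol) the classes' saddle points lie at a median of 27%, in the middle third at 39%, in the third at the uphill end (-9.5 kcal/mol to +39.7 kcal/mol) at 51%; this step's class, at -33.6 kcal/mol, is of the first third; for related steps textbooks know this direction, the more downhill the earlier the saddle point, as the Hammond postulate. Eight of ten or more of the steps of this step's class keep within 5 points of its median; allow for as much on a next step of the class; less far the more downhill that next step is. B3LYP-D3(BJ)/def2-SVP puts this step's reaction energy too high: on the same geometries ωB97M-V/def2-TZVP gives -48.2 kcal/mol. At ωB97M-V/def2-TZVP the median reaction energy for this step's class would be about -44 kcal/mol in place of -33.6 kcal/mol.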